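`O=c1o[cH:6][cH:8][cH:7][cH:2]1.Cc1ccc([CH:9]=[CH2:4])cc1>>Cc1ccc([C@H:9]2[C@@H:2]3C(=O)O[C@@H:6]([CH:8]=[CH:7]3)[CH2:4]2)cc1`

`O=c1o[cH:6][cH:8][cH:7][cH:2]1.O=[N+]([O-])[CH:9]=[CH2:4]>>O=C1O[C@H:6]2[CH:8]=[CH:7][C@@H:2]1[C@H:9]([N+](=O)[O-])[CH2:4]2`

One class holds both reactions shown: taken from left to right as drawn, either one is a Diels-Alder reaction of a 2-pyrone with an alkene.

Swap one group on the alkene and you have the other reaction: the 4-methylphenyl member carries a 4-methylphenyl ring on C9, the nitro member a nitro group on that same carbon. On the left-hand side of each stand two separate molecules, the pyrone and the alkene. The pyrone is a six-membered ring holding one oxygen, with a carbonyl carbon between that oxygen and C2; C6 is the ring carbon on the oxygen's other side. The alkene is a C9-C4 double bond with a methylene end at C4. On the right-hand side of each stands one molecule, a bridged lactone. It has two bonds that the left-hand side lacks, C2-C9 and C6-C4, and these close a new six-membered ring through C2, C9, C4, C6, C8 and C7. No bond between two atoms is gone. C9-C4 drops to a single bond, as do C2-C7 and C8-C6, and C7-C8 rises to a double bond. The changed group sits directly on an atom whose bonds change, on both sides. On the left, C9 is the alkene carbon opposite the methylene end. On the right, C9 is a ring carbon with neighbours C2 and C4, and it keeps the group. In the 4-methylphenyl member, C9 holds a carbon of the aryl ring, and the methyl stands at the opposite corner of that ring; in the nitro member, C9 holds the nitrogen.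

Lower means more negative or less positive, and a lower member is named only where the two differ by more than 1.0 kcal/mol; the four reaction energies are electronic energies, computed for the gas phase; the structures of reactants and products were optimised once, at B3LYP-D3(BJ)/def2-SVP, and both levels use them; for both members the reaction energy is taken between the separate, relaxed molecules of the two sides, right-hand side less left-hand side.

At M06-2X/def2-TZVP, -25.1 kcal/mol is computed as the reaction energy of the 4-methylphenyl member, -28.6 kcal/mol as that of the nitro member: a difference of 3.5 kcal/mol, and the nitro member lies lower.

The 4-methylphenyl member's reaction energy at ωB97M-V/def2-TZVP amounts to -29.1 kcal/mol, the nitro member's to -32.0 kcal/mol: a difference of 2.9 kcal/mol, and the nitro member lies lower.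

The nitro member's reaction energy less the 4-methylphenyl member's equals the energy of an exchange on paper, in which the nitro member's reaction runs forwards and the 4-methylphenyl member's backwards.

As the level changes, the 4-methylphenyl member's reaction energy shifts by -4.0 kcal/mol, the nitro member's by -3.4 kcal/mol; with its sign, the difference is -3.5 kcal/mol before and -2.9 kcal/mol after the change, 0.6 kcal/mol apart.

The count for this class covers 168 pairs built from 123 reactions: one reaction energy shifts by 3.8 kcal/mol and a pair's difference by 0.3 kcal/mol (median sizes); in eight pairs out of ten the difference changes by 0.5 kcal/mol at most; a lower member can be named at M06-2X/def2-TZVP in 108 pairs: at ωB97M-V/def2-TZVP the same member is lower in 97, the other in none, and the call is too close in 11; this pair is one of the pairs counted for the class.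

In the case of one more pair from this class, the difference at M06-2X/def2-TZVP serves as the estimate at ωB97M-V/def2-TZVP, to within 0.5 kcal/mol eight times out of ten; the lower member stays the lower in 97 of 108 pairs that can be ranked; for a single reaction energy the median shift is 3.8 kcal/mol: at least twice a difference's 0.3 kcal/mol; whether either level is right in itself, these counts do not say.

Carried over unchanged, this pair's difference would be off by 0.6 kcal/mol, outside the 0.5 kcal/mol allowed; the ranking is the same both times: the nitro member lies lower at M06-2X/def2-TZVP and at ωB97M-V/def2-TZVP.

How often such an estimate holds was counted on some computed cases of the class; for further cases it may hold less often.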